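The bonds to make and break can be read off `C1(=O)N(c2cccc(Br)c2)N=C(/C1=C/c1ccc(c(c1)OCc1ccc(F)cc1)OC)[C:9]([O-:5])=O.[CH3:4][Cl:1]>>c1c(cc(c(OC)c1)OCc1ccc(F)cc1)/C=C1\C(N(N=C1[C:9](=O)[O:5][CH3:4])c1cc(Br)ccc1)=O.[Cl-:1]`: O5-C4 forms and C4-Cl1 breaks. In kind, the step is a substitution of halide by a carboxylate. In the substrate the formal negative charge stands on the carboxylate oxygen O5; C4 is the methyl carbon of the chloromethane; on the product side the formal charge stands on Cl1, as chloride.

Two things are open before any figure can mean much. How high is the barrier of this step? And what exactly is being quoted when somebody says "the barrier": which kind of energy, counted above what?

The convention has to come first: barriers count from the separate molecules, as gas-phase electronic energy, save where noted. OrbMol v2 (a neural network potential) gave both energies and geometries. The first answer is then a barrier that comes to 8.5 kcal/mol in electronic energy above the isolated molecules. A single starting conformer stands behind the barrier.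

What becomes of that figure once the energy in question is a free energy? The treatment of low modes after Grimme gives each vibration an entropy between that of a harmonic oscillator and that of a free rotor, closer to the rotor the softer the vibration, and leaves zero-point energy and enthalpy harmonic. With that treatment in place, in free energy (low modes treated after Grimme, 1 atm and 298 K), the barrier from the isolated molecules lies 12.9 kcal/mol higher than in electronic energy. The step then has a barrier that comes to 21.4 kcal/mol in free energy above the separate molecules.

One question remains, and it concerns the zero. The substrate and the chloromethane can be pictured apart or as one pair, and these two pictures are different references. What does the pair give? The step has a barrier that comes to 18.6 kcal/mol in electronic energy above the complex of both partners. From the partners' complex the electronic barrier is 10.1 kcal/mol higher than from the isolated molecules. For the free energy, the pair gives a barrier that comes to 20.8 kcal/mol in free energy above the partners' complex. The potential was trained to match ωB97M-V/def2-TZVPD.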